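I start with what the forecaster could see. It had the drawn structures, the list of bonds that change, the level, the medium and the question. It had no number from the calculation.

I look at the same drawing. The reactant is `C=[C:9]=[C:1](C)/[N:6]=[N:3]\O`. C9 is the middle carbon of an allene and C1 is the allene carbon that bears a methyl group. C1 is also joined to N6. N6 is doubly bonded to N3, and N3 carries the hydroxyl group. The product is `C=[C:9]1[N:6]2[N:3](O)[C@@:1]12C`. Two new bonds appear. C1-N3 forms. N6-C9 forms. The link between C1 and N6 stays, so it becomes the shared edge of two fused three-membered rings. The terminal methylene stays on C9. The reacting atoms C1, N3, N6 and C9 make a ring of four atoms at the saddle point.

Now the reasoning toward the guesses. The forecaster reasoned that two strong pi bonds would be traded for two weak, bent sigma bonds. It thought that a closure of this type should be disfavoured thermally. The forecaster judged that the methyl group and the hydroxyl group could not compensate for that cost. From this it expected a very high barrier and a product of much higher energy than the reactant. The forecaster argued that a climb of that kind should place the transition state late, with a geometry like the product. Both forming bonds were expected to be fairly short already, though not equally short. The forecaster pictured C1-N3 as the further advanced of the two. It reasoned that N6-C9 would trail because the allene carbon would have to swing in and, it mistakenly thought, pyramidalize, though C9 need only bend from linear to trigonal.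

Now I go to the saddle point itself. Where do the two forming bonds stand? The calculation gives C1-N3 at 1.65 Å and N6-C9 at 2.13 Å at the transition state. For scale, the finished cage has a C1-N3 distance of 1.42 Å at the product end of the path and an N6-C9 distance of 1.41 Å.

Lengths are one measure. I want bond orders too, and one convention is needed: bond orders are Wiberg bond orders in the IAO basis and charges are IAO charges, at B3LYP-D3(BJ)/def2-SVP. The calculation gives a bond order of 0.67 for C1-N3 at the transition state and a bond order of 0.39 for N6-C9. How far along is that? By the calculation, C1-N3 has made 66% of its change in bond order, and N6-C9 has made 35% of its change in bond order. Over the pair, the two forming bonds have made 51% of their change in bond order on average. As for the sequence, along the path N6-C9 lags behind C1-N3. The two old multiple bonds are in play as well, and the calculation gives a bond order of 1.40 for C1-C9 at the transition state and a bond order of 1.28 for N3-N6.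

What is the shape of the path? According to the calculation, the path has a single stage. The saddle point carries a single imaginary frequency of 541i cm-1.

Now the height. The convention comes in here: unless something else is named, an energy here is an electronic energy at ωB97M-V/def2-TZVP on geometries from B3LYP-D3(BJ)/def2-SVP in the gas phase, and a barrier is counted from the minimum at the reactant end of the path. The calculation gives a 76.5 kcal/mol barrier in electronic energy above the minimum at the reactant end of the path at ωB97M-V/def2-TZVP//B3LYP-D3(BJ)/def2-SVP in the gas phase. The far end of the path is the next question. There the calculation gives a reaction energy of 29.8 kcal/mol in electronic energy between the minima at the two ends of the path at ωB97M-V/def2-TZVP//B3LYP-D3(BJ)/def2-SVP in the gas phase.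

I take the guesses one by one. On the height: the blind forecast of 58.0 kcal/mol for the barrier in electronic energy above the minimum at the reactant end of the path at ωB97M-V/def2-TZVP//B3LYP-D3(BJ)/def2-SVP in the gas phase came out 18.5 kcal/mol too low. On the place of the saddle point along the path: the blind forecast that the transition state would be late does not hold: the transition state is central. On the bond to N3: the blind forecast of 1.72 Å for C1-N3 at the transition state came out 0.07 Å too long, which counts as a hit. On the bond to C9: the forecast of 1.92 Å for N6-C9 came out 0.21 Å too short.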